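Step to remember: `c1ccccc1C#Cc1c2ncn(Cc3ccccc3)c2n[c:8]([Cl:1])n1.[n-:2]1cccn1>>[Cl-:1].c1cccc(Cn2c3n[c:8](-[n:2]4cccn4)nc(c3nc2)C#Cc2ccccc2)c1`. The forecaster thought that C8 should be strongly electrophilic, with both flanking ring nitrogens pulling electron density away. In kind, the step is an attack by an anion on an aromatic carbon that bears a halogen.

From the drawing: in the substrate C8 bears Cl1 and is bonded to two ring nitrogens. In the pyrazolide the negative charge is drawn on N2, in a five-membered ring. C8-N2 forms and Cl1-C8 breaks, and the products are the chloride anion and the ring system with N2 on C8.

Back to the forecast. The forecaster reasoned that the two nitrogens next to C8 could carry the incoming negative charge. It expected the alkynyl group to add some acceptor character and the fused imidazole ring to offset this slightly. The forecaster judged the pyrazolide to be a fairly delocalised, moderately basic anion and expected it to be less aggressive than an alkoxide. It reasoned that the contacts binding the two partners would be partly given up as the anion moved in. The forecaster inferred a barrier from these effects and put a figure on it. The forecaster pictured C8-N2 in the transition structure as substantially formed but long. It expected Cl1-C8 to be only moderately stretched because the ring should absorb charge first and chloride should depart readily afterwards.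

Now the calculation. Both energies and geometries were taken from the neural network potential OrbMol v2. The scale is gas-phase electronic energy, from the two partners' complex.

For this attack the calculation yields a barrier of 21.3 kcal/mol. The blind guess of 12.0 kcal/mol for the barrier turned out 9.3 kcal/mol too low. Next in these notes comes a reaction energy of -31.7 kcal/mol, from one end of the path to the other, where the products lie together as one complex. Only one starting arrangement and conformer of the partners was followed.

Then the structure of the saddle point. Wiberg bond orders and charges come from GFN2-xTB. On charge, the pyrazolide has given up electron density at the saddle point and the substrate has taken up electron density at the transition state.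

Now the bond to nitrogen. The product side has a C8-N2 length of 1.42 Å in the path's last minimum. The optimised saddle point carries C8-N2 with a bond order of 0.38 in the transition structure and a C8-N2 distance of 2.01 Å in the transition structure. The guess of 1.85 Å for C8-N2 was 0.16 Å too short.

Last, the bond to chlorine. The reactant side has Cl1-C8 at 1.75 Å at the start of the path. The computed saddle point carries Cl1-C8 with a bond order of 0.92 at the saddle and a Cl1-C8 distance of 1.77 Å in the transition state. The forecast of 2.05 Å for Cl1-C8 turned out 0.28 Å too long. The potential was built to copy ωB97M-V/def2-TZVPD. The energy of the saddle point was lowered by three tenths of a kcal/mol, a correction fitted to DFT on steps of this kind.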